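Two bonds have to be made in `Clc1ccccc1[C:1]#[N+:7][S-:8].CC(C)(C)[C:3]#[CH:4]>>CC(C)(C)[c:3]1[c:1](-c2ccccc2Cl)[n:7][s:8][cH:4]1`: C1-C3 and S8-C4. The other two bonds that change are already there: C1-N7 and C3-C4, each triple as drawn in its reactant, each a ring bond in the product.

What do the two partners bring to these bonds? One partner is `[S-:8][N+:7]#[C:1]c1ccccc1Cl`, a nitrile sulfide. Its chain runs from C1 through N7 to S8, with a formal positive charge on N7 and a formal negative charge on S8, and C1 carries an ortho-chlorophenyl ring. The other partner is `[CH:4]#[C:3]C(C)(C)C`, a terminal alkyne: C3 carries the tert-butyl group and C4 carries the hydrogen.

Which end of the chain goes to which alkyne carbon? The ends of the chain are C1 and S8. In the product C1 is bonded to C3, the carbon with the tert-butyl group, and S8 is bonded to C4, the carbon with the hydrogen.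

What ring does that close? The product, `CC(C)(C)[c:3]1[cH:4][s:8][n:7][c:1]1-c1ccccc1Cl`, holds a five-membered ring of three carbons, one nitrogen and one sulfur. Going round it from C1 one meets N7, S8, C4 and C3.

How does the count of neighbours change at each atom? C1 has N7 and the aryl carbon as neighbours in the reactant, and C3 joins them. C3 has C4 and the tert-butyl carbon, and C1 joins them. C4 has C3 and its hydrogen, and S8 joins them. S8 has N7 alone, and C4 joins it. N7 keeps its two neighbours, C1 and S8.

What stays as it was? The nitrogen-sulfur bond is present on both sides as drawn, and the hydrogen stays on C4. The aryl ring and the tert-butyl group end up on neighbouring ring atoms, C1 and C3. The product carries no formal charges as drawn.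

How high is the saddle point of this step?

Energies are electronic, at B3LYP-D3(BJ)/def2-SVP; the barrier is counted from the complex of the two partners; each number in a solvent rests on single points at the gas-phase geometries and is set against the gas phase; 0.5 kcal/mol or less counts as about the same. For this step the calculation gives a barrier of 20.2 kcal/mol in the gas phase. With the conductor-like model, acetonitrile raises the barrier by 1.4 kcal/mol; toluene raises it by 0.7 kcal/mol. With SMD, acetonitrile raises the barrier by 1.5 kcal/mol; toluene raises it by 1.0 kcal/mol. The conductor-like model and SMD lie within 0.5 kcal/mol of each other in the barrier, for each solvent. By charge is meant the IAO charge.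

The labelled atoms are C1, N7 and S8 of the nitrile sulfide chain and C3 and C4 of the alkyne; C1-C3 and S8-C4 form at them, and C1-N7 and C3-C4 go from triple as drawn to ring bonds of the product. At the transition state the labelled atoms bear about as much charge, signs aside, as at the reactant end of the path. Of every 100 steps computed alike whose labelled atoms bear about as much charge, signs aside, at the transition state, acetonitrile in the conductor-like model lowers the barrier in 46, leaves it about the same in 36 and raises it in 18: this step is one of the 18 with the higher barrier; in SMD acetonitrile raises this step's barrier.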